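`C[c:9]1[n:5][cH:2][cH:1][n:3][n:11]1.O=[N+]([O-])/[CH:7]=[CH:10]/C(F)(F)F`

Bonds to make: C9-C7 and C1-C10. Bonds to break outright: none, going by the drawn structures. The remaining changes are changes of order. C7-C10, C9-N11, C9-N5, N3-C1 and C2-C1 each drop to a single bond. N11-N3 and N5-C2 each rise to a double bond. The whole reaction, for reference: `C[c:9]1[n:5][cH:2][cH:1][n:3][n:11]1.O=[N+]([O-])/[CH:7]=[CH:10]/C(F)(F)F>>C[C@@:9]12[N:5]=[CH:2][C@@H:1]([N:3]=[N:11]1)[C@H:10](C(F)(F)F)[C@H:7]2[N+](=O)[O-]`.

Now the partners. The ring of `C[c:9]1[n:5][cH:2][cH:1][n:3][n:11]1` has six atoms, three of them nitrogen. C9 carries the methyl group and stands between N5 and N11. C1 carries a hydrogen and stands between C2 and N3, three bonds away from C9 either way round the ring. The other partner, `O=[N+]([O-])/[CH:7]=[CH:10]/C(F)(F)F`, is an alkene drawn trans: C7 bears the nitro group, C10 the trifluoromethyl group.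

The product is `C[C@@:9]12[N:5]=[CH:2][C@@H:1]([N:3]=[N:11]1)[C@H:10](C(F)(F)F)[C@H:7]2[N+](=O)[O-]`. Reading the labels, C7, the carbon with the nitro group, ends up on C9, the carbon with the methyl group, and C10 ends up on C1. C9 and C1 are now bridgeheads, joined by three two-atom bridges: N5 and C2, N11 and N3, C7 and C10. Each bridgehead has four neighbours. C9 has the methyl group, N5, N11 and C7. C1 has a hydrogen, C2, N3 and C10.

Open questions. How high is the barrier? Where along the path does the transition state lie? Do C9-C7 and C1-C10 change together, or one after the other?

To follow the path I need two conventions. What follows is electronic energy at B3LYP-D3(BJ)/def2-SVP in the gas phase wherever nothing else is named, with each barrier counted from the complex of the two partners. Also, by bond order is meant the Wiberg bond order in the IAO basis, by charge the IAO charge.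

The place to look is the pair of contacts that become the new bonds: at 50% of the stretch of the path in which the bonds change the electronic energy at B3LYP-D3(BJ)/def2-SVP in the gas phase is 21.8 kcal/mol above the complex of the two partners, with C9-C7 at 2.29 Å (bond order 0.28), C1-C10 at 2.09 Å (0.39).

Where is the saddle point on this path? The transition state lies at 54% of the stretch of the path in which the bonds change, and judged by how far the bond changes have come, the transition state is central.

And how high is it? The calculation finds a barrier in electronic energy above the complex of the two partners at B3LYP-D3(BJ)/def2-SVP in the gas phase that comes to 22.1 kcal/mol, and beside it stands a barrier in electronic energy above the complex of the two partners at ωB97M-V/def2-TZVP//B3LYP-D3(BJ)/def2-SVP in the gas phase that comes to 24.5 kcal/mol.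

Next, the product side of the saddle point, with the same two contacts to watch once more: at 73% of the stretch of the path in which the bonds change the electronic energy at B3LYP-D3(BJ)/def2-SVP in the gas phase is 15.8 kcal/mol above the complex of the two partners, with C9-C7 at 2.08 Å (bond order 0.56), C1-C10 at 1.79 Å (0.73).

What remains is the question about the two new bonds. Along the path the bonds change in one stage. For each of the new bonds on its own, C1-C10 is half changed at 55% of the stretch of the path in which the bonds change, and C9-C7 is half changed at 65% of that stretch.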